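`CC(C)[CH2:6][C@H:7](C)[O:2][CH:5]=[O:9]>>CC(C)/[CH:6]=[CH:7]/C.[O:2]=[CH:5][OH:9]`

`CO[CH2:6][C@@H:7](C)[O:2][CH:5]=[O:9]>>CO/[CH:6]=[CH:7]/C.[O:2]=[CH:5][OH:9]`

Read from left to right, both reactions drawn here are of one class: each is an ester pyrolysis (syn elimination of an acid from a carboxylic or carbonic ester).

Both reactions make and break the same bonds among the same six atoms. The isobutyl member and the methoxymethyl member are both formate esters of a secondary alcohol: C7 carries a methyl group and the ester oxygen O2, O2 is joined to the formyl carbon C5, and O9 is the carbonyl oxygen. H6 sits on C6, the carbon next to C7. H6-O9 forms, and H6-C6 and C7-O2 break. C6-C7 and O2-C5 each rise to a double bond, and C5-O9 drops to a single bond. The changed group is the one on C7. C6 is its methylene carbon, so the change stands directly on a reacting atom: C6 bears a carbon with two methyl groups in the isobutyl member and a methoxy oxygen in the methoxymethyl member. Both give formic acid, the isobutyl member with an alkene and the methoxymethyl member with an enol ether.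

Electronic energy and the gas phase apply to every barrier here; both members' barriers are counted from the reactant at its lowest located minimum; one set of geometries, from B3LYP-D3(BJ)/def2-SVP, serves both levels; a gap is called only where it is larger than 1.0 kcal/mol.

For the isobutyl member the barrier at B3LYP-D3(BJ)/def2-SVP is 45.2 kcal/mol, for the methoxymethyl member it is 47.4 kcal/mol; between the two lies a gap of 2.2 kcal/mol, the isobutyl member being the lower.

The isobutyl member comes to a barrier of 49.4 kcal/mol at ωB97M-V/def2-TZVP, the methoxymethyl member to one of 51.6 kcal/mol: the isobutyl member has the lower barrier, by 2.2 kcal/mol.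

The change from B3LYP-D3(BJ)/def2-SVP to ωB97M-V/def2-TZVP moves the isobutyl member's barrier by +4.2 kcal/mol and the methoxymethyl member's by +4.2 kcal/mol; the gap, the methoxymethyl member's barrier less the isobutyl member's, stays at +2.2 kcal/mol: unchanged to the tenth.

Taking the counted pairs of the class together, 193 pairs of 208 reactions, a gap moves by 0.6 kcal/mol in the median where a barrier moves by 5.0 kcal/mol (sizes alone), and by 1.2 kcal/mol or less in eight pairs of ten; where the gap is called at B3LYP-D3(BJ)/def2-SVP, in 137 pairs, the order holds at ωB97M-V/def2-TZVP in 124, turns in none and is too close to call in 13; the class's count takes in this pair too.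

Turning to a further pair of the class, the gap at ωB97M-V/def2-TZVP is usually found within 1.2 kcal/mol of the gap at B3LYP-D3(BJ)/def2-SVP; against a gap's 0.6 kcal/mol, a barrier's own median move is 5.0 kcal/mol: twice as much or more; none of these numbers says how accurate either level is.

With 0.0 kcal/mol, the move of this pair's gap lies within the allowance of 1.2 kcal/mol; the pair's order holds: the isobutyl member has the lower barrier at B3LYP-D3(BJ)/def2-SVP and at ωB97M-V/def2-TZVP.

How often such an estimate holds was counted on some computed cases of the class; for further cases it may hold less often.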